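I look at `O=[N+]([O-])[C:8]1=[C:9](C(F)(F)F)[C@@H:3]2[C:2](Cl)=[CH:11][C@H:5]1[CH2:1][CH2:6]2>>O=[N+]([O-])[c:8]1[cH:5][cH:11][c:2](Cl)[cH:3][c:9]1C(F)(F)F.[CH2:6]=[CH2:1]` and name the bonds: C5-C1 and C3-C6 have to break. C6-C1 rises to a double bond, and that pair of carbons leaves as `C=C`. The six-membered ring stays behind as `O=[N+]([O-])c1ccc(Cl)cc1C(F)(F)F`.

The step drawn here, read from left to right, is a retro-Diels-Alder loss of an alkene from a bicyclooctadiene to an arene.

Now the groups. The nitro group sits on C8, the trifluoromethyl group on C9 and chlorine on C2. C8 is bonded to C5. C9 and C2 are both bonded to C3. C11 carries hydrogen, and C1 and C6 carry only hydrogens. The two bridgehead carbons, C5 and C3, have different neighbours.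

That gives me my questions. Do C5-C1 and C3-C6 break in one movement, or does one go while the other holds? How stretched are they at the top of the path? How high is that top?

I begin with the lengths. The reactant has C5-C1 measuring 1.57 Å at the reactant end of the path and C3-C6 measuring 1.57 Å. At the top, the optimised structure has 2.09 Å for C5-C1 and 2.11 Å for C3-C6 at the transition state.

Lengths are one measure, and I want a second. By bond order is meant the Wiberg bond order in the IAO basis, by charge the IAO charge, at B3LYP-D3(BJ)/def2-SVP. The bond order of C5-C1 at the transition state, 0.47, and that of C3-C6, 0.46, are about the same. The two breaking bonds have made 51% of their change in bond order on average at the transition state, and at the transition state, C3-C6 and C5-C1 are about equally far along. Along the path C3-C6 and C5-C1 change together, and along the path the bonds change in one stage. Where does that place the saddle point between the two ends? The transition state is central.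

What is the six-membered ring doing at that point? C5 joins it through C5-C11 with a bond order of 1.20 at the transition state and C5-C8 with a bond order of 1.19. C3 joins it through C2-C3 with a bond order of 1.18 and C3-C9 with a bond order of 1.20. The two drawn double bonds of the ring stand at C11-C2 with a bond order of 1.62 and C9-C8 with a bond order of 1.54. The leaving pair is linked by C6-C1 with a bond order of 1.43.

Does charge shift onto the leaving carbons? I start from a charge of -0.23 e on C1 at the reactant end of the path and a charge of -0.23 e on C6. Next come a charge of -0.27 e on C1 at the transition state and a charge of -0.26 e on C6.

Only now do I ask for the height. The level is ωB97X-D/def2-SVP//B3LYP-D3(BJ)/def2-SVP in the gas phase, the energies are given in free energy (low modes after Grimme, 1 atm) and a barrier is counted from the reactant at its lowest located minimum, unless something else is named. For this step the calculation gives a barrier of 34.9 kcal/mol at ωB97X-D/def2-SVP//B3LYP-D3(BJ)/def2-SVP in the gas phase, in free energy (low modes after Grimme, 1 atm), above the reactant at its lowest located minimum.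

One question remains: where does the step end? It closes with a -6.1 kcal/mol reaction energy at ωB97X-D/def2-SVP//B3LYP-D3(BJ)/def2-SVP in the gas phase, in free energy (low modes after Grimme, 1 atm), between the separate, relaxed molecules of the two sides.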